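`C[C:3](N[NH:2][C:8](=O)O)=[O:7]`

The bonds to be made are N2-C3 and C8-O7, the bond to be broken is N2-C8, and all three can be read from `C[C:3](N[NH:2][C:8](=O)O)=[O:7]>>C[C:3]1([O:7][C:8](=O)O)N[NH:2]1`. What is called its class here: steps of two public data sets, computed anew, whose bonds form, break and change in order between the same elements and in the same pattern as this one's. The reactant is a hydrazine that carries an acetyl group on one nitrogen and a carboxyl group on the other. The nitrogen without a label bears a hydrogen and the acetyl group, whose carbonyl carbon C3 carries the methyl group and the doubly bonded O7. Its neighbour N2 bears a hydrogen and the carboxyl group, whose carbon C8 carries a carbonyl oxygen and a hydroxyl group beside its bond to N2. The reactant is an open chain with no ring, and neither side of the arrow carries a formal charge. The single bond between the two nitrogens stands on both sides as drawn. N2 changes its carbon partner in this step: N2-C8 breaks and N2-C3 forms. The carbon C8 passes to the oxygen of the acetyl group: C8-O7 forms, and C3-O7 drops to a single bond. At the saddle point the reacting atoms N2, C3, O7 and C8 form a ring of four atoms. New in the product is a three-membered diaziridine ring of C3, N2 and the unlabelled nitrogen, each nitrogen with its hydrogen. C3 now bears the methyl group, the two ring nitrogens and O7, and O7 links it to C8, which has its carbonyl oxygen and hydroxyl group as before, in a monoester of carbonic acid. Both barriers are electronic energies in the gas phase, counted from the minimum at the reactant end of the path, on geometries from B3LYP-D3(BJ)/def2-SVP. At B3LYP/def2-SVP this step's barrier is 77.4 kcal/mol, at B3LYP-D3(BJ)/def2-SVP 77.5 kcal/mol: a move by +0.1 kcal/mol. The class's own record, 96 steps computed alike: a median move of -0.3 kcal/mol, eight of ten from -1.0 kcal/mol to +0.2 kcal/mol: this step lies inside that span. Between B3LYP/def2-SVP and B3LYP-D3(BJ)/def2-SVP the class's median move is small, -0.3 kcal/mol: on a next step of this class computed alike it is the allowance that counts: 0.7 kcal/mol around the barrier at B3LYP/def2-SVP with the median added, as in eight of ten or more of these steps. On this step itself 77.4 kcal/mol with the median added gives 77.1 kcal/mol, 0.4 kcal/mol from the 77.5 kcal/mol at B3LYP-D3(BJ)/def2-SVP: within that allowance; with nothing added the two barriers lie 0.1 kcal/mol apart; this step is one of the 96 steps counted.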